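The ring of atoms in which the bonds change has six members, taken from the two molecules of `Br[c:9]1[cH:4][cH:1]o[cH:8]1.CS(=O)(=O)/[CH:5]=[CH:2]/C>>CS(=O)(=O)[C@H:5]1[C@H:1]2O[C@H:8]([C:9](Br)=[CH:4]2)[C@@H:2]1C`. As drawn, from left to right, this step is a Diels-Alder reaction. The diene is a furan with a bromine atom on C9; its four ring carbons C1, C4, C9 and C8 are the reacting atoms, with C1 and C8 as the two ends. The dienophile is a sulfone in which C5 and C2 share a double bond, with a methylsulfonyl group on C5 and a methyl group on C2, drawn on opposite sides of that double bond. The right-hand side holds one molecule, a six-membered carbon ring with an oxygen bridge between C1 and C8. Two bonds form: C1-C5 and C8-C2. C5-C2 drops to a single bond. C1-C4 and C9-C8 each drop to a single bond, and C4-C9 rises to a double bond, which carries the bromine atom at C9. The methyl-bearing C2 bonds to C8, the diene end beside C9, and the sulfonyl-bearing C5 bonds to C1, the other end. C1, C8, C2 and C5 are drawn as stereocentres in the product. With the methylsulfonyl group as reference, the transition state is exo.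

Everything here is at B3LYP-D3(BJ)/def2-SVP in the gas phase, the geometries and harmonic frequencies too; both reaction energies are differences between the separate, relaxed molecules of the two sides, product side less reactant side; in this class two molecules become one. A correction of +4.1 kcal/mol leads from this step's reaction energy of -17.1 kcal/mol in electronic energy to -13.0 kcal/mol with zero-point energy. The correction is a change in zero-point energy, the energy that every vibration keeps even at absolute zero: two molecules end as one, so free motion has turned into further vibrations, and the product side holds more zero-point energy. Class aside, over 22,029 computed steps in which two molecules become one, none larger than 28 non-hydrogen atoms, +4.5 kcal/mol is the median correction, and from +3.4 kcal/mol to +5.6 kcal/mol lie four in five; for a step whose class is not counted, that gives: electronic reaction energy plus 4.5 kcal/mol, margin 1.1 kcal/mol. That margin comes from the classes counted, most of them cycloadditions, and holds less often outside them. Set apart as this class, 4,083 counted steps show a median correction of +5.1 kcal/mol, with +3.6 kcal/mol to +5.6 kcal/mol for four in five; this step lies inside that range. The reaction energy with zero-point energy of a further step of this class is estimated by its electronic reaction energy plus 5.1 kcal/mol, the margin being 1.5 kcal/mol, as far as that range reaches from the median; the two margins come from how far the corrections scatter; the error of the level itself is in neither. On this step, by the count of molecules alone, -17.1 kcal/mol plus 4.5 kcal/mol gives -12.6 kcal/mol, 0.4 kcal/mol from the computed -13.0 kcal/mol: inside the count's margin of 1.1 kcal/mol. With the class's median instead, -17.1 kcal/mol plus 5.1 kcal/mol makes -12.0 kcal/mol, 1.0 kcal/mol away from the computed -13.0 kcal/mol, inside the class's margin of 1.5 kcal/mol; of the two the rule by the count of molecules lands nearer.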